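What sits at the reacting atoms? The step as drawn is `C[C:6](=[O:7])[O:3][CH2:4][CH2:8]c1cccc(C#N)c1>>C[C:6]([OH:7])=[O:3].N#Cc1cccc([CH:8]=[CH2:4])c1`. C6 is the carbonyl carbon of an acetate ester: it carries a methyl group, a double bond to O7 and a single bond to O3. O3 joins C6 to C4, a methylene carbon. C4 is bonded to C8, a second methylene carbon, and C8 bears H8 and an aromatic ring. That ring has a cyano group meta to C8.

What kind of step is this, and what stands on each side? As drawn, from left to right, this step is an ester pyrolysis (syn elimination of an acid from a carboxylic or carbonic ester). One side holds a single molecule, the ester `C[C:6](=[O:7])[O:3][CH2:4][CH2:8]c1cccc(C#N)c1`. The other side holds two molecules: acetic acid, `CC(=O)O`, and a substituted styrene, `[CH2:4]=[CH:8]c1cccc(C#N)c1`, in which C8 and C4 make up the vinyl group, meta to the cyano group.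

Which bonds are gone, and which are new? H8-C8 breaks, and C4-O3 breaks. H8 passes from C8 to O7, where H8-O7 forms. C8-C4 rises to a double bond. O3-C6 rises to a double bond, and C6-O7 drops to a single bond.

What does each oxygen become? O7, the carbonyl oxygen of the ester, is the hydroxyl oxygen of the acid, and O3, the ester's bridging oxygen, is the carbonyl oxygen of the acid.

The geometries come from B3LYP-D3(BJ)/def2-SVP and stay the same at both levels; by reaction energy is meant the difference between the separate, relaxed molecules of the two sides; the comparison is of electronic energies in the gas phase. The reaction energy of this step is 18.7 kcal/mol at B3LYP-D3(BJ)/def2-SVP, 13.5 kcal/mol at B3LYP-D3(BJ)/def2-TZVP; the shift is -5.2 kcal/mol. Among the 220 steps counted for this class, the median shift is -5.3 kcal/mol, with eight of ten between -6.3 kcal/mol and -4.7 kcal/mol; among those counted, this step lies inside that span. On a further step of the class, the class's rule gives its reaction energy at B3LYP-D3(BJ)/def2-TZVP as the one at B3LYP-D3(BJ)/def2-SVP less 5.3 kcal/mol; the margin is 1.0 kcal/mol, as far as that span reaches from the median; that margin is on the change of level alone. On this step: 18.7 kcal/mol less 5.3 kcal/mol gives 13.4 kcal/mol; at B3LYP-D3(BJ)/def2-TZVP the calculation gives 13.5 kcal/mol, a gap of 0.1 kcal/mol, inside the margin.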